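Notes to self, for later. Start with what the drawing gives. `CC(C)(C)O[C:8](=[CH2:6])[CH-:2][N+:9]#[C:1]C>>CC(C)(C)O[C:8]1=[CH:2][N:9]=[C:1](C)[CH2:6]1` On the left, C8 carries a tert-butoxy group through its oxygen, and it is double-bonded to C6, a terminal methylene. Next to C8 sits C2, with one hydrogen and the formal negative charge. C2 is joined to N9, which holds the formal positive charge. N9 is triple-bonded to C1, and C1 bears a methyl group. So the reacting atoms make an open chain of five atoms, with C6 at one end and C1 at the other. On the right both groups are still in place, the tert-butoxy group on C8 and the methyl group on C1, and the formal charges are gone. The product is drawn with a five-membered ring holding one nitrogen and four carbons.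

One new bond is drawn: C1-C6 forms, and it joins the two ends of the chain, so the ring closes. C2-C8 rises to a double bond. C8-C6 drops to a single bond, and C1-N9 drops from a triple to a double bond. C2-N9 is a single bond in both drawings. The step drawn here, read from left to right, is a 1,5-electrocyclisation of a C-vinyl nitrile ylide.

Two conventions for these notes. What follows is electronic energy at B3LYP-D3(BJ)/def2-SVP in the gas phase wherever nothing else is named, with each barrier counted from the minimum at the reactant end of the path. By bond order is meant the Wiberg bond order in the IAO basis, by charge the IAO charge. Three things are open: where the saddle point sits, how high it stands, and how the closing bond looks along the way.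

Where does the transition state lie? The transition state lies at 32% of the stretch of the path in which the bonds change. The bond to watch there is C1-C6, between the methylene end C6 and the methyl-bearing C1. In the calculation, 32% into the stretch of the path in which the bonds change, the electronic energy at B3LYP-D3(BJ)/def2-SVP in the gas phase stands at 12.4 kcal/mol above the minimum at the reactant end of the path; C1-C6 is 2.46 Å long (bond order 0.29). How far has the bond change come at that point? Judged by how far the bond change has come at the transition state, 24% (under 40% early, over 60% late), the transition state is early; the per cent of the stretch says where it lies on the way, which is another measure. How high is the barrier? The calculation gives a barrier of 12.4 kcal/mol in electronic energy above the minimum at the reactant end of the path at B3LYP-D3(BJ)/def2-SVP in the gas phase. Beside it stands a barrier of 10.5 kcal/mol in electronic energy above the minimum at the reactant end of the path at ωB97M-V/def2-TZVP//B3LYP-D3(BJ)/def2-SVP in the gas phase. The path runs in one stage.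

Where on the way does C1-C6 reach the midpoint of its change? C1-C6 reaches half of its change at 52% of the stretch of the path in which the bonds change. Back to C1-C6, with C6 and C1 now the atoms to look at. On the computed path, 96% into the stretch of the path in which the bonds change, the electronic energy at B3LYP-D3(BJ)/def2-SVP in the gas phase stands at 23.9 kcal/mol below the minimum at the reactant end of the path; C1-C6 is 1.68 Å long (bond order 0.94). At 96% of that stretch the path is not yet at its end: the energy there lies 16.0 kcal/mol above the minimum at the product end of the path. The step has a reaction energy in electronic energy between the minima at the two ends of the path at B3LYP-D3(BJ)/def2-SVP in the gas phase that comes to -39.9 kcal/mol. On the same geometries the more reliable ωB97M-V/def2-TZVP gives this step a reaction energy of -48.1 kcal/mol.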